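Which groups sit on the reacting atoms in `C1CC(C(C2CCC2)[S@@H+:9][SiH2-:5])C1>>C1CC(C(C2CCC2)[S:9][SiH3:5])C1`? S9 carries H9, Si5 and one carbon, and the drawing gives it a formal positive charge. Si5 carries two other hydrogens beside S9 and bears a formal negative charge. The two charges stand on neighbouring atoms, and the molecule as a whole is neutral.

The step drawn here, read from left to right, is a shift of a hydrogen from sulfur to silicon in the Lewis adduct of a silylene with a single thiol molecule, the second half of the insertion into the S-H bond, computed in the gas phase.

What lies one atom out from sulfur? The carbon on S9 bears one hydrogen and two cyclobutyl groups. Each cyclobutyl group is a ring of four carbons, joined to that carbon through one of them.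

Which bonds change? Two, and H9 is the atom they share. S9-H9 breaks and Si5-H9 forms.

What does the product look like? In `[SiH3:5][S:9]C(C1CCC1)C1CCC1`, S9 has two neighbours, Si5 and the carbon bearing the cyclobutyl groups. Si5 carries three hydrogens, the former H9 among them. Neither atom bears a formal charge.

The zero of every barrier is the reactant at its lowest located minimum; nothing was optimised in a solvent model: the gas-phase geometries are kept, and the energy in such a model is computed on them as they are; barriers are told in electronic energy, at B3LYP-D3(BJ)/def2-SVP.

From the gas phase to a conductor-like polarizable continuum model of acetonitrile this step's barrier goes from 16.1 kcal/mol to 20.5 kcal/mol; the shift with the change of medium is +4.4 kcal/mol.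

With 141 steps of this class counted, this change of medium moves the barrier by +3.7 kcal/mol in the median; +2.8 kcal/mol to +4.6 kcal/mol covers eight of ten steps; this step is one of the counted; it lies within that span.

Turning to a further step of this class, the estimate of the barrier in the conductor-like model of acetonitrile is the value in the gas phase plus 3.7 kcal/mol, plus or minus 0.9 kcal/mol (so far does the span reach from its median); such a margin leaves the continuum model's own error aside.

This step's barrier by the rule is 16.1 kcal/mol plus 3.7 kcal/mol, which is 19.8 kcal/mol; in the conductor-like model of acetonitrile the calculation finds 20.5 kcal/mol; the two lie 0.7 kcal/mol apart, inside the margin; the barrier in the gas phase, left as it is, lies 4.4 kcal/mol from the value computed in the conductor-like model of acetonitrile.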